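I start at the reactant end of the path, with nothing moved yet. The reaction as drawn is `CC(C)(C)CC[S@@H+:6][Si-:5](C)C>>CC(C)(C)CC[S:6][SiH:5](C)C`. As drawn, from left to right, this step is a shift of a hydrogen from sulfur to silicon in the Lewis adduct of a silylene with a single thiol molecule, the second half of the insertion into the S-H bond, computed in the gas phase.

I read the left side atom by atom. S6 has three neighbours: H6, Si5 and a chain carbon. That chain runs through two methylene carbons to a carbon bearing three methyl groups. S6 carries the formal plus charge. Si5 has three neighbours as well, S6 and two methyl groups, and it carries the formal minus charge.

Now the right side, `C[SiH:5](C)[S:6]CCC(C)(C)C`. Si5 has four neighbours here, and S6 has two. Both formal charges are gone. The former H6 sits on Si5.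

So I commit to a list. Si5-H6 forms. S6-H6 breaks. Those are the two drawn changes. Si5 and S6 are bonded on both sides of the arrow, and the methyl groups and the chain keep their bonds. H6 travels between two atoms that are already joined to each other.

Two things are open for me: the place of the transition state and the height of the barrier. I fix my terms before I touch a number. Here, the level is B3LYP-D3(BJ)/def2-SVP in the gas phase, the energies are given in electronic energy and a barrier is counted from the minimum at the reactant end of the path, unless something else is named. Also, the bond orders are of Wiberg's kind, in the IAO basis.

Where does the transition state lie? 59% of the stretch of the path in which the bonds change lies before the transition state.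

I go to that place and look at H6, with its bonds Si5-H6 and S6-H6. At 59% of the stretch of the path in which the bonds change, the electronic energy at B3LYP-D3(BJ)/def2-SVP in the gas phase is 9.7 kcal/mol above the minimum at the reactant end of the path, with Si5-H6 at 1.71 Å (bond order 0.48), S6-H6 at 1.59 Å (0.47).

I note that and move on to the height. How high is the barrier? In the calculation the climb comes out as a 9.7 kcal/mol barrier at B3LYP-D3(BJ)/def2-SVP in the gas phase, in electronic energy, above the minimum at the reactant end of the path, and beside it stands a 13.0 kcal/mol barrier at ωB97M-V/def2-TZVP//B3LYP-D3(BJ)/def2-SVP in the gas phase, in electronic energy, above the minimum at the reactant end of the path.

Next I want the character of this saddle point. Is it early, central or late? At the transition state the two forming and breaking bonds stand, on average, at 53% of their change in bond order; under 40% counts as early and over 60% as late, so it is central; the per cent of the stretch measures something else, the place on the way.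

I also write down the shape of the whole change. Along the path the bonds change in one stage.

Now I take H6 once more, with Si5-H6 and S6-H6 in view, at a point past the transition state. At 92% of the stretch of the path in which the bonds change, the electronic energy at B3LYP-D3(BJ)/def2-SVP in the gas phase is 3.5 kcal/mol above the minimum at the reactant end of the path, with Si5-H6 at 1.52 Å (bond order 0.82), S6-H6 at 1.98 Å (0.14).

From the point at 92% of that stretch the energy has 55.7 kcal/mol yet to fall to the minimum at the product end of the path. The calculation gives a reaction energy of -52.2 kcal/mol at B3LYP-D3(BJ)/def2-SVP in the gas phase, in electronic energy, between the minima at the two ends of the path.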